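How far along its path does the saddle point of this step lie, and where does that place the step among others of its class?

At the reactant end of the path, where no bond has started to change, stand the two partners, the nitrile imine `[CH:6]#[N+:5][NH-:3]` and the alkene `COC(OC)[CH:1]=[CH2:9]`, and the change to be followed is `[CH:6]#[N+:5][NH-:3].COC(OC)[CH:1]=[CH2:9]>>COC(OC)[C@H:1]1[NH:3][N:5]=[CH:6][CH2:9]1`. The step drawn here, read from left to right, is a 1,3-dipolar cycloaddition of a nitrile imine to an alkene.

In the nitrile imine the chain of reacting atoms runs C6, N5, N3. C6 is a carbon end bearing one hydrogen and joined to N5 by a triple bond. N5 carries the formal positive charge. N3 carries the formal negative charge and one hydrogen. These three atoms bear no group other than hydrogen. In the alkene, C9 is a methylene end, joined by a double bond to C1. C1 bears one hydrogen and the dimethoxymethyl group, a carbon with two methoxy groups on it. This is the one substituent other than hydrogen on the reacting atoms of either partner, and its two oxygen atoms stand on the carbon next to C1.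

Reading across to the product, two bonds form. C6-C9 joins the carbon end of the nitrile imine to the methylene end of the alkene. N3-C1 joins the nitrogen end of the nitrile imine to the substituted alkene carbon. C9-C1 drops to a single bond. C6-N5, triple as drawn in the reactant, is drawn as a double bond in the product. The product as drawn carries no formal charges, and no atom leaves either partner.

The product `COC(OC)[C@@H:1]1[CH2:9][CH:6]=[N:5][NH:3]1` is a five-membered ring that runs C1, N3, N5, C6, C9 and back to C1. N3 still bears its hydrogen, C6 bears its one hydrogen, and C9 is now a ring methylene. C1 carries the dimethoxymethyl group, stands next to N3 in the ring, and is drawn as a stereocentre. Between the two ends lies the saddle point, where the reacting atoms form a ring of five atoms. How far have C6-C9 and N3-C1 come at that point?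

How far a bond has come means the share that it has made of its change in Wiberg bond order between the path's two ends; energies are electronic, at B3LYP-D3(BJ)/def2-SVP, in the gas phase, counted from the complex of the two partners. This step's barrier is 11.0 kcal/mol and its reaction energy -58.9 kcal/mol. The saddle point has C6-C9 at 2.36 Å (bond order 0.27) and N3-C1 at 2.36 Å (bond order 0.23). There the two forming bonds have come 24% of their way on the mean; in its class, 273 steps computed alike, the median is 23% and eight of ten lie between 19% and 26%: this step lies inside that span. Halved at the median of their reaction energies, -56.0 kcal/mol, these steps show a median of 22% at the saddle points of the more downhill half and of 25% in the other half: in this class the bonds have come less far at the saddle points of the more downhill steps; this step is of the more downhill half. Its class beside two others computed alike, in the order of their median reaction energies; each gives that median and the median of how far the bonds have come at the saddle points: this step's own class, 273 steps: -56.0 kcal/mol, 23%; 90 steps of the kind a [3,3]-sigmatropic rearrangement of an allylic imidate to an amide (the Overman type): -19.1 kcal/mol, 45%; 210 steps of the kind an electrocyclic ring opening of a cyclobutene: -9.5 kcal/mol, 45%. Eight of ten or more of the steps of this step's class keep within 4 points of its median; allow for as much on a next step of the class; less far the more downhill that next step is.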